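`CC(=O)[C:3]#[N+:6][N-:2]C.COC[C:9]#[N:5]`

Let us start at the board with the left-hand molecule. C3 carries an acetyl group, so a carbonyl carbon sits right next to it, and C3 is triple-bonded to N6. N6 bears the positive formal charge and is joined to N2, which bears the negative formal charge and a methyl group. In the second molecule, C9 carries a methoxymethyl group, so a methylene carbon sits next to it with the ether oxygen beyond that, and N5 is the terminal atom of the triple bond to C9, with nothing else on it. Neither atom of that triple bond bears a formal charge. Here is the whole step with its labels: `CC(=O)[C:3]#[N+:6][N-:2]C.COC[C:9]#[N:5]>>COC[c:9]1[n:2](C)[n:6][c:3](C(C)=O)[n:5]1`.

As drawn, from left to right, this step is a 1,3-dipolar cycloaddition of a nitrile imine to a nitrile.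

Two bonds form: C3-N5 joins the acetyl-bearing carbon to the terminal nitrogen, and N2-C9 joins the methylated nitrogen to the carbon with the methoxymethyl group. In the drawn product a ring of five atoms closes, running C3, N5, C9, N2, N6, and the acetyl, methyl and methoxymethyl groups stay on the atoms that carried them. The formal charges on N6 and N2 are gone from the drawn product. C3-N6 and N5-C9 are triple bonds on the left and ring bonds on the right.

Throughout, energies are given in electronic energy at B3LYP-D3(BJ)/def2-SVP in the gas phase, unless something else is named, and a barrier is counted from the complex of the two partners. As for how we judge a bond, bond orders are Wiberg bond orders in the IAO basis.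

We now walk the path from the reactant end. The atoms to watch are C3 with N5, and N2 with C9. 26% into the stretch of the path in which the bonds change, the electronic energy at B3LYP-D3(BJ)/def2-SVP in the gas phase stands at 9.8 kcal/mol above the complex of the two partners; C3-N5 is 2.12 Å long (bond order 0.25), N2-C9 is 2.35 Å long (0.17).

Where does the transition state lie? The transition state comes at 27% of the stretch of the path in which the bonds change. How far have the bond changes come there? Judged by how far the bond changes have come at the transition state, 17% on average (under 40% early, over 60% late), the transition state is early; the per cent of the stretch says where it lies on the way, which is another measure. And how high is the saddle point? The climb comes out as a 9.7 kcal/mol barrier in electronic energy above the complex of the two partners at B3LYP-D3(BJ)/def2-SVP in the gas phase. Beside it stands a 12.5 kcal/mol barrier in electronic energy above the complex of the two partners at ωB97M-V/def2-TZVP//B3LYP-D3(BJ)/def2-SVP in the gas phase.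

Do C3-N5 and N2-C9 change together, or one after the other? Along the path N2-C9 lags behind C3-N5. At which point of the stretch does each bond reach the midpoint of its change? C3-N5 reaches half of its change at 48% of the stretch of the path in which the bonds change, and N2-C9 reaches half of its change at 67% of that stretch. The path has a single stage.

Then we look once more at C3 with N5 and at N2 with C9. 100% into the stretch of the path in which the bonds change, the electronic energy at B3LYP-D3(BJ)/def2-SVP in the gas phase stands at 53.4 kcal/mol below the complex of the two partners; C3-N5 is 1.39 Å long (bond order 1.24), N2-C9 is 1.46 Å long (1.17). At 100% of that stretch the path is not yet at its end: the energy there lies 18.3 kcal/mol above the minimum at the product end of the path. The calculation finds a reaction energy of -71.7 kcal/mol in electronic energy between the minima at the two ends of the path at B3LYP-D3(BJ)/def2-SVP in the gas phase.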